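Here is what the forecaster saw: `COC(=O)[N:7]=[N+:4]=[N-:1].c1ccc(C[C:2]#[CH:8])nc1>>COC(=O)[n:7]1[n:4][n:1][cH:8][c:2]1Cc1ccccn1`. Its first thought? That the ester group on N7 should pull electron density out of the azide. The step drawn here, read from left to right, is a 1,3-dipolar cycloaddition of an azide to an alkyne. Partner A is `COC(=O)[N:7]=[N+:4]=[N-:1]`, which bears N1, N4 and N7, and partner B is `[CH:8]#[C:2]Cc1ccccn1`, which bears C2 and C8. Read the drawing with me. N7 carries the ester group, C2 carries the pyridylmethyl group, and C8 carries a hydrogen. Two bonds form, N7-C2 and N1-C8. The product holds a five-membered ring.

What height did the forecaster have in mind? The forecaster reasoned that the azide would act as the electron-accepting partner and that the alkyne would donate. It argued that this polarization should make the step faster than for a plain alkyl azide with an unactivated alkyne. The forecaster reasoned that a methylene would insulate the pyridine ring from the reaction. It concluded that the electron-poor azide would bring the barrier somewhat under that of an unactivated pair.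

And the lengths? The forecaster mistook N1 for the nucleophilic end of the dipole, which in an azide is the substituted nitrogen, here N7. C8 should be open and should bear the larger donor coefficient of the alkyne. The ester group on one side and the substituent on C2 on the other should impede N7-C2. The forecaster expected N1-C8 to be somewhat shorter than N7-C2. Where on the path should the saddle point fall? The forecaster pictured a fairly symmetric progression. It concluded that the transition state would sit in the middle of the path.

Now open the calculation. The level is ωB97M-V/def2-TZVP//B3LYP-D3(BJ)/def2-SVP in the gas phase, the energies are given in electronic energy and a barrier is counted from the separated molecules, unless something else is named. How high is the climb? First comes a 13.3 kcal/mol barrier above the separated molecules, in electronic energy at B3LYP-D3(BJ)/def2-SVP in the gas phase. Next stands a 21.1 kcal/mol barrier above the separated molecules, in electronic energy at ωB97M-V/def2-TZVP//B3LYP-D3(BJ)/def2-SVP in the gas phase. The blind forecast of 24.0 kcal/mol for the barrier in electronic energy above the separated molecules at ωB97M-V/def2-TZVP//B3LYP-D3(BJ)/def2-SVP in the gas phase was 2.9 kcal/mol too high. For the step itself there is a -67.0 kcal/mol reaction energy between the separate, relaxed molecules of the two sides, in electronic energy at ωB97M-V/def2-TZVP//B3LYP-D3(BJ)/def2-SVP in the gas phase.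

What does the climb pay for? Look at what each partner spends on its change of shape. The electronic distortion energy of partner A at B3LYP-D3(BJ)/def2-SVP in the gas phase, 22.9 kcal/mol, is larger than that of partner B, 10.8 kcal/mol. Against that stands an electronic interaction energy of -20.5 kcal/mol between the two distorted partners at the transition state at B3LYP-D3(BJ)/def2-SVP in the gas phase.

Now turn to the electrons. The gap from the HOMO of partner A to the LUMO of partner B at B3LYP-D3(BJ)/def2-SVP, 7.2 eV, is larger than the gap from the HOMO of partner B to the LUMO of partner A at B3LYP-D3(BJ)/def2-SVP, 5.5 eV. Bond orders are Wiberg bond orders in the IAO basis and charges are IAO charges, at B3LYP-D3(BJ)/def2-SVP. Partner B has given up 0.09 e of charge at the transition state, and partner A has taken up 0.09 e of charge at the transition state.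

What does the path look like? The path has a single stage. Take the two forming bonds one at a time. The optimised structure has an N7-C2 distance of 2.23 Å at the transition state. The forecast of 2.28 Å for N7-C2 was 0.05 Å too long, which counts as a hit. For the other new bond you find an N1-C8 distance of 2.11 Å. The forecast of 2.17 Å for N1-C8 was 0.06 Å too long, which counts as a hit. The path ends with an N7-C2 distance of 1.37 Å at the product end of the path and an N1-C8 distance of 1.37 Å.

How far have these bonds come? The forming bonds show N7-C2 with a bond order of 0.25 at the transition state and N1-C8 with a bond order of 0.34. Inside the two partners, the calculation has N4-N1 with a bond order of 2.17 and C2-C8 with a bond order of 2.52. N7-C2 has made 21% of its change in bond order, and N1-C8 has made 26% of its change in bond order. On average the two forming bonds stand at 23% of their change in bond order. The blind forecast that the transition state would be central does not hold: the saddle point is early.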